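`CCO[C@H:1]([CH:3]=[CH2:7])[O:4][C:6](OC)=[CH2:5]>>CCO/[CH:1]=[CH:3]\[CH2:7][CH2:5][C:6](OC)=[O:4]`

`CO[C:6]([O:4][C@@H:1](C1CC1)[CH:3]=[CH2:7])=[CH2:5]>>CO[C:6](=[O:4])[CH2:5][CH2:7]/[CH:3]=[CH:1]\C1CC1`

The two reactions drawn here belong to one class: read from left to right, each is a Claisen-type [3,3]-sigmatropic rearrangement of an allyl vinyl or allyl aryl ether, sulfide or amine.

Both reactions share one chain of six reacting atoms, C7, C3, C1, O4, C6 and C5, with a double bond between C7 and C3 and another between C6 and C5. C6 carries a methoxy group in each reactant. The new bond C5-C7 forms between the two ends of the chain, and O4-C1 breaks. In the same step C6-O4 rises to a double bond, C1-C3 rises to a double bond, C5-C6 drops to a single bond and C3-C7 drops to a single bond.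

The one group that is changed sits on C1, an atom that loses its bond to O4. In the ethoxy member C1 bears an ethoxy group, and this carbon holds two oxygen atoms, O4 and the ethoxy oxygen. In the cyclopropyl member C1 bears a cyclopropyl group, a three-membered carbon ring attached through one of its ring carbons.

Each product is an open-chain methyl ester: C6 is the ester carbon, O4 is its carbonyl oxygen, and the chain runs from C6 through C5 and C7 to the double bond between C3 and C1. The ethoxy member gives an enol ether at the end of the chain, and the cyclopropyl member gives an alkene bearing the three-membered ring. In both products C7 and the group on C1 stand cis across that double bond as drawn.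

Both members' barriers are counted from the reactant at its lowest located minimum; a gap is called only where it is larger than 1.0 kcal/mol; electronic energy and the level B3LYP-D3(BJ)/def2-SVP apply to every barrier here; no structure is optimised anew in the solvent model: the geometries are the gas-phase ones. Each member's transition state is a boat; the chair paths are not compared here.

In the gas phase one finds a barrier of 16.2 kcal/mol for the ethoxy member and of 21.4 kcal/mol for the cyclopropyl member; the gap is 5.2 kcal/mol, and the lower barrier is the ethoxy member's.

In a conductor-like polarizable continuum model of acetonitrile the barrier is 15.5 kcal/mol for the ethoxy member and 19.5 kcal/mol for the cyclopropyl member: the two lie 4.0 kcal/mol apart, and the ethoxy member has the lower barrier.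

From the gas phase to the conductor-like model of acetonitrile the ethoxy member's barrier moves by -0.7 kcal/mol and the cyclopropyl member's by -1.9 kcal/mol; the gap between the two, counted as the cyclopropyl member's barrier less the ethoxy member's, changes from +5.2 kcal/mol to +4.0 kcal/mol, by 1.2 kcal/mol.

Over 1,479 counted pairs, made of 1,517 reactions of this class, a gap moves by 0.4 kcal/mol in the median where a barrier moves by 1.3 kcal/mol (sizes alone), and by 1.0 kcal/mol or less in eight pairs of ten; of the 855 pairs whose gap is called in the gas phase, the order in the conductor-like model of acetonitrile is the same in 730, the reverse in 1 and too close to call in 124; the count takes in this pair too.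

If a further pair of this class is in question, the estimate of the gap in the conductor-like model of acetonitrile is the gap in the gas phase, to within 1.0 kcal/mol in eight cases of ten; the barriers themselves move at least twice as far: 1.3 kcal/mol in the median against 0.4 kcal/mol; none of these numbers says how accurate the continuum model is.

With 1.2 kcal/mol, the move of this pair's gap lies beyond the allowance of 1.0 kcal/mol; the pair's order holds: the ethoxy member has the lower barrier in the gas phase and in the conductor-like model of acetonitrile.

How often such an estimate holds was counted on some computed cases of the class; for further cases it may hold less often.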